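Note for later, the step itself: `FC(F)(F)[C:5]([CH:2]=[C:10]=[O:7])=[O:3].FC(F)C[CH:9]=[O:1]>>FC(F)C[C@H:9]1[O:3][C:5](C(F)(F)F)=[CH:2][C:10](=[O:7])[O:1]1`.

The forecaster thought of C10 straight away: a carbon sitting between two cumulated double bonds should be strongly electrophilic. As drawn, from left to right, this step is a [4+2] cycloaddition of an alpha-oxoketene with a carbonyl compound to a 1,3-dioxin-4-one. Partner A is `[O:7]=[C:10]=[CH:2][C:5](=[O:3])C(F)(F)F`, which bears C2, O3, C5, O7 and C10, and partner B is `[O:1]=[CH:9]CC(F)F`, which bears O1 and C9.

Reading the drawing first. Two bonds form, O3-C9 and C10-O1. The drawn product carries a six-membered ring. In that product C5-C2 rises to a double bond. O3-C5 drops to a single bond, C2-C10 drops to a single bond, and C9-O1 drops to a single bond. C5 bears the trifluoromethyl group, C9 bears the difluoroethyl group, and O1 is the aldehyde oxygen.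

Back to the forecast. The forecaster reasoned that the trifluoromethyl group would drain electron density from the whole of partner A and sharpen the electrophilicity of C10. The aldehyde oxygen O1 was thought to be the nucleophile that strikes it. The forecaster reasoned that the difluoroethyl group would make O1 a somewhat weaker donor and C9 a better acceptor. From there one would expect a concerted but clearly asynchronous transition state. The forecaster expected C10-O1 to lead and O3-C9 to trail. It reasoned that the attack of oxygen on the ketene carbon would be the driving interaction and that the softer contact from O3 to C9 would then close the ring. The forecaster argued that an in-plane attack at the ketene would keep the intrinsic electronic barrier down. It reasoned that bringing two molecules together would add a cost in translational and rotational entropy and that the weakened nucleophile would add a little more. A barrier and a length for each forming bond were guessed along these lines. The forecaster judged that one bond would be substantially made and that the ring would be only partly formed, which would make the position of the transition state central.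

Over to the calculation, and how high the climb is. For the energies, barriers are counted from the separated molecules; unless something else is named they are given in free energy (low modes after Grimme, 1 M), in the gas phase, at ωB97M-V/def2-TZVP//B3LYP-D3(BJ)/def2-SVP. The calculation arrives at a barrier in free energy (low modes after Grimme, 1 M) above the separated molecules at ωB97M-V/def2-TZVP//B3LYP-D3(BJ)/def2-SVP in the gas phase that comes to 14.3 kcal/mol. The blind forecast of 22.0 kcal/mol for the barrier in free energy (low modes after Grimme, 1 M) above the separated molecules at ωB97M-V/def2-TZVP//B3LYP-D3(BJ)/def2-SVP in the gas phase was 7.7 kcal/mol too high.

The step as a whole comes out at a reaction energy of -13.8 kcal/mol in free energy (low modes after Grimme, 1 M) between the separate, relaxed molecules of the two sides at ωB97M-V/def2-TZVP//B3LYP-D3(BJ)/def2-SVP in the gas phase.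

What does it cost to bring each molecule into its saddle-point shape? Taking the saddle point apart into its two partners, the electronic distortion energy of partner B at B3LYP-D3(BJ)/def2-SVP in the gas phase, 2.0 kcal/mol, is smaller than that of partner A, 11.1 kcal/mol. Against that cost stands an electronic interaction energy of -18.8 kcal/mol between the two distorted partners at the transition state at B3LYP-D3(BJ)/def2-SVP in the gas phase. On the orbitals, the gap from the HOMO of partner B to the LUMO of partner A at B3LYP-D3(BJ)/def2-SVP, 5.2 eV, is smaller than the gap from the HOMO of partner A to the LUMO of partner B at B3LYP-D3(BJ)/def2-SVP, 6.6 eV.

Now the geometry of the saddle point, one forming bond at a time. The optimised structure has C10-O1 measuring 2.09 Å at the transition state. The forecast of 1.85 Å for C10-O1 was 0.24 Å too short. The other new bond appears with O3-C9 measuring 2.31 Å. The forecast of 2.25 Å for O3-C9 was 0.06 Å too short, which counts as a hit. For scale, the finished ring has C10-O1 measuring 1.38 Å at the product end of the path and O3-C9 measuring 1.43 Å.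

How far has the electronic rearrangement come at that point? Charges are IAO charges and bond orders are Wiberg bond orders in the IAO basis, at B3LYP-D3(BJ)/def2-SVP. As for charge flow between the molecules, partner B has given up 0.09 e of charge at the transition state, and partner A has taken up 0.09 e of charge at the transition state. The two new bonds appear as C10-O1 with a bond order of 0.21 at the transition state and O3-C9 with a bond order of 0.10. Along the chain of partner A the computed values are C5-C2 with a bond order of 1.22, O3-C5 with a bond order of 1.66 and C2-C10 with a bond order of 1.44. The two carbon-oxygen bonds still to account for are C9-O1 with a bond order of 1.75 and O7-C10 with a bond order of 2.09. In terms of progress, C10-O1 stands at 20% of its change in bond order, and O3-C9 stands at 10% of its change in bond order. The two forming bonds have made 15% of their change in bond order on average. The blind forecast that the transition state would be central does not hold: the saddle point is early.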